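The exam question: what changes, bond by bond, in the step `[CH2:6][C@H](c1ccc(OCc2ccccc2SC(F)(F)F)cc1)O.[CH2:8]=[CH:3]C(OC)=O>>c1c(ccc(c1)[C@@H]([CH2:6][CH2:8][CH:3]C(=O)OC)O)OCc1ccccc1SC(F)(F)F`? How far apart do C6 and C8 stand at the saddle point, and what is the barrier?

The drawn structures come first. In the substrate, C6 is a methylene carbon radical, bonded to the carbon that bears the hydroxyl group and a benzene ring. That ring also carries a benzyl ether, and the second ring of this ether holds the trifluoromethylthio group; neither group sits on a reacting atom. In the methyl acrylate, C8 is the terminal methylene carbon of the alkene, and C3 is the alkene carbon that bears the ester group. One bond forms, C6-C8. C8-C3 drops to a single bond. In the product, C3 is the radical carbon, bonded to the ester group and to C8.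

As drawn, the step is an addition of a carbon radical to an alkene that carries an acceptor group.

What separates the two reacting carbons at the saddle point, and how does the alkene bond there compare with the same bond in the reactant and the product? The computation returns a C6-C8 separation of 2.34 Å in the transition state, next to a C6-C8 distance of 1.54 Å at the end of the path. The bond between the two alkene carbons shows C8-C3 measuring 1.33 Å at the reactant end of the path, a C8-C3 distance of 1.35 Å in the transition state and a C8-C3 distance of 1.48 Å at the end of the path.

How high is the barrier, and where does the step finish? Both energies and geometries stem from a neural network potential named OrbMol v2. For the energies, gas-phase free energy (298 K and 1 atm, low modes after Grimme) is meant, measured from the complex of both partners. This step has a barrier of 6.9 kcal/mol. Its balance is a -23.9 kcal/mol reaction energy between the path's two minima. The barrier starts from one arrangement and conformer of the partners, and a lower one is not ruled out. The potential approximates ωB97M-V/def2-TZVPD.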